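`C1CC[C:10]([N-:7][N+:3]#[C:6]C2CC2)=[C:9]([CH3:5])C1`

The bond to make is H5-C6 and the bond to break is H5-C5 in `C1CC[C:10]([N-:7][N+:3]#[C:6]C2CC2)=[C:9]([CH3:5])C1>>C1CC/[C:10](=[N:7]/[N:3]=[CH:6]/C2CC2)[C:9](=[CH2:5])C1`. The step drawn here, read from left to right, is a [1,6] shift of hydrogen from a methyl group, cis to the dipole on the far carbon of the vinyl group, to the nitrile carbon of an N-vinyl nitrile imine, giving an azine. This shift is one of two rival steps of this nitrile imine, and this calculation does not show it to beat the other, ring closure to a 4H-pyrazole. The left side is a nitrile imine attached to a cyclohexene ring. The ring double bond is C9-C10. C10 carries the nitrogen chain, which runs from N7 to N3 and ends at C6. C9 carries the methyl group, whose carbon is C5, and C5 holds three hydrogens, H5 among them. N7 bears the formal negative charge and N3 the formal positive charge. N3-C6 is drawn as a triple bond on this side. C6 holds the cyclopropyl group and no hydrogen. The right side is an azine with no formal charges. C6 now carries the former H5 beside the cyclopropyl group, and N3-C6 is drawn as a double bond. C5 is a methylene end with two hydrogens, and C5-C9 rises to a double bond. C9-C10 drops to a single bond. C10-N7 rises to a double bond. The ring on this side has no double bond within it. Its neighbouring atoms C9 and C10 each carry an exocyclic double bond, one to carbon and one to nitrogen. The comparison is of electronic energies in the gas phase; reaction energies are differences between the reactant and the product, each at its lowest located minimum; both levels are run on one set of geometries, from B3LYP-D3(BJ)/def2-SVP. The reaction energy of this step is -17.6 kcal/mol at B3LYP-D3(BJ)/def2-SVP, -19.9 kcal/mol at B3LYP-D3(BJ)/def2-TZVP; the shift is -2.3 kcal/mol. In this class, with 99 steps counted, the median shift is -1.4 kcal/mol and eight of ten fall between -1.9 kcal/mol and -0.7 kcal/mol; among those counted, this step lies under that span. With a further step of this class in hand, its reaction energy at B3LYP-D3(BJ)/def2-SVP less 1.4 kcal/mol stands for the one at B3LYP-D3(BJ)/def2-TZVP, allowing 0.7 kcal/mol, that span's farthest reach from its median; what the margin covers is the shift's spread among the counted steps, not the error of either level. This step by the rule: -17.6 kcal/mol less 1.4 kcal/mol comes to -19.0 kcal/mol; the value computed at B3LYP-D3(BJ)/def2-TZVP is -19.9 kcal/mol; the two values lie 0.9 kcal/mol apart, outside the margin; the rule aside, 2.3 kcal/mol separates the value at B3LYP-D3(BJ)/def2-SVP from the value at B3LYP-D3(BJ)/def2-TZVP.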